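Alkyne series, notes to self. The propyl member as drawn: `CCCC(C)(C)[C:8]#[CH:6].C[S:7][OH:4]>>CCCC(C)(C)[C:8](=[CH2:6])[S@:7](C)=[O:4]`. C6 is the terminal alkyne carbon, still bearing its own hydrogen. C8 is the inner alkyne carbon, bonded to a quaternary carbon that carries two methyl groups and the group that varies. In the partner, `C[S:7][OH:4]`, S7 carries a methyl group and O4, and O4 carries H4. All four members make the same changes in the same step: C6-H4 forms, C8-S7 forms, and O4-H4 breaks. In the drawn product, S7 sits on C8, the former H4 sits on C6, C6-C8 has dropped from a triple to a double bond, and O4 stays on S7 through a double bond.

The alkynes are `[CH:6]#[C:8]C(C)(C)CCC` for propyl, `[CH:6]#[C:8]C(C)(C)c1ccc(Br)cc1` for 4-bromophenyl, `[CH:6]#[C:8]C(C)(C)CC` for ethyl and `[CH:6]#[C:8]C(C)(C)CC#N` for cyanomethyl. The partner stays the same throughout. The varied group never touches a reacting atom: its first atom stands two bonds from C8 and three from C6. As drawn, the groups fall into three sorts. Propyl and ethyl are plain chains of carbon and hydrogen. Cyanomethyl puts a cyano group behind one methylene. 4-Bromophenyl attaches a bromine-bearing benzene ring straight to the quaternary carbon.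

Now the forecast from these drawings. The forecaster pictured S7 attacking C8 as the nucleophilic end, and it expected a withdrawing group on the quaternary carbon to make C8 a slightly better acceptor. The forecaster judged that this effect would matter more than any weakening of the proton transfer. The forecaster reasoned that the cyano group would be the strongest inductive withdrawer of the set. The forecaster expected that the 4-bromophenyl group would withdraw less but that its large, polarizable ring would cradle the methyl-bearing sulfur. That contact should give this member the lowest barrier, with cyanomethyl next. The forecaster thought that ethyl and propyl would be electronically indistinguishable, and that both would lie above the other two. Propyl should offer a little more dispersion contact than ethyl, which should leave ethyl highest.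

Time for energies. Unless something else is named, an energy here is an electronic energy at ωB97M-V/def2-TZVP on geometries from B3LYP-D3(BJ)/def2-SVP in the gas phase, and a barrier is counted from the separated molecules.

The blind forecast that the barriers would rise in the order the 4-bromophenyl member, the cyanomethyl member, the propyl member and the ethyl member holds as far as the calculation tells them apart: in rising order of the barrier in electronic energy above the separated molecules at ωB97M-V/def2-TZVP//B3LYP-D3(BJ)/def2-SVP in the gas phase: the 4-bromophenyl member, 10.0 kcal/mol; the propyl member, 12.7 kcal/mol, and the cyanomethyl member, 13.0 kcal/mol, and the ethyl member, 13.0 kcal/mol, about the same. Across the four, the calculation leaves a range of 3.0 kcal/mol between the lowest and the highest value of the barrier in electronic energy above the separated molecules at ωB97M-V/def2-TZVP//B3LYP-D3(BJ)/def2-SVP in the gas phase in the series.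

What about the overall energy change of each member? In rising order of the reaction energy in electronic energy between the separate, relaxed molecules of the two sides at ωB97M-V/def2-TZVP//B3LYP-D3(BJ)/def2-SVP in the gas phase: the 4-bromophenyl member, -30.4 kcal/mol; the propyl member, -28.6 kcal/mol, and the ethyl member, -28.4 kcal/mol, and the cyanomethyl member, -28.2 kcal/mol, about the same.

And how far have the bonds come at the saddle point? Bond orders are Wiberg bond orders in the IAO basis, at B3LYP-D3(BJ)/def2-SVP. The transition state is central in all four members. Take the 4-bromophenyl member bond by bond. C6-H4 has made 37% of its change in bond order at the transition state of the 4-bromophenyl member, and O4-H4 has made 38% of its change in bond order. At the sulfur end, C8-S7 has made 47% of its change in bond order. The propyl member goes the same way through the list: C6-H4 has made 39% of its change in bond order at the transition state of the propyl member, and O4-H4 has made 40% of its change in bond order. There, at the sulfur end, C8-S7 has made 44% of its change in bond order.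

How evenly do the three bonds change? In the calculation, the first two members have a synchronicity of 0.97 at the transition state of the propyl member and a synchronicity of 0.93 at the transition state of the 4-bromophenyl member. The remaining pair come with a synchronicity of 0.96 at the transition state of the ethyl member and a synchronicity of 0.94 at the transition state of the cyanomethyl member.

Last check: where does H4 stand, between O4 and C6? The optimised structures have 1.43 Å for C6-H4 and 1.17 Å for O4-H4 at the transition state of the propyl member, and 1.46 Å for C6-H4 and 1.15 Å for O4-H4 at the transition state of the 4-bromophenyl member. For the other two, the distances are 1.43 Å for C6-H4 and 1.17 Å for O4-H4 at the transition state of the ethyl member, and 1.44 Å for C6-H4 and 1.16 Å for O4-H4 at the transition state of the cyanomethyl member. At the transition state of the propyl member, O4-H4 and C6-H4 are about equally far along, and O4-H4 and C6-H4 are about equally far along at the transition state of the 4-bromophenyl member. O4-H4 and C6-H4 are about equally far along at the transition state of the ethyl member, and O4-H4 and C6-H4 are about equally far along at the transition state of the cyanomethyl member.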